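How far along its path does the saddle point of this step lie, and does this step go with the others of its kind?

Start with the drawing, and look at what sits on or next to the atoms that react. The reaction as drawn is `CC(=O)[C:7]#[N+:9][O-:4].C[C:8](c1ncco1)=[O:2]>>CC(=O)[C:7]1=[N:9][O:4][C@@:8](C)(c2ncco2)[O:2]1`. On the left stands `CC(=O)[C:7]#[N+:9][O-:4]`. Its reacting atoms are the chain C7, N9 and O4. C7 is joined to N9 by a triple bond, N9 carries a formal positive charge, and O4, bonded to N9, carries a formal negative charge. C7 bears one group, an acetyl group, attached through its carbonyl carbon. A carbonyl group therefore stands right next to C7, and its atoms carry no labels in this step.

The other molecule is `C[C:8](c1ncco1)=[O:2]`. Its reacting atoms are C8 and O2, the two ends of a carbon-oxygen double bond. O2 bears nothing else. C8 bears two groups, a methyl group and an oxazole ring. The oxazole ring has five members, one nitrogen and one oxygen among them. It is joined to C8 through the ring carbon that lies between its nitrogen and its oxygen.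

As drawn, from left to right, this step is a 1,3-dipolar cycloaddition of a nitrile oxide to a carbonyl group.

Now follow the labelled atoms across the arrow. C7 meets O2, and the new bond C7-O2 forms. O4 meets C8, and the new bond O4-C8 forms. Two bonds form, and none is drawn as breaking. C7-N9 drops to a double bond, and O2-C8 drops to a single bond. At the saddle point the reacting atoms form a ring of five atoms. The product is `CC(=O)[C:7]1=[N:9][O:4][C@@:8](C)(c2ncco2)[O:2]1`, where C7, N9, O4, C8 and O2 stand in one ring and the formal charges on N9 and O4 are gone. C7 keeps its acetyl group. C8 keeps its methyl group and its oxazole ring, and it now has single bonds to O2 and O4 as well.

The calculation followed the path from the saddle point down to both ends. How far have C7-O2 and O4-C8 come at that saddle point, and where does this step stand among its like?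

How far a bond has come means the share that it has made of its change in Wiberg bond order between the path's two ends; energies are electronic, at B3LYP-D3(BJ)/def2-SVP, in the gas phase, counted from the complex of the two partners. 18.3 kcal/mol up to the saddle point, -16.4 kcal/mol from end to end of the path. The saddle point in numbers: C7-O2 1.89 Å (bond order 0.37) and O4-C8 2.25 Å (bond order 0.23). There the two forming bonds have come 30% of their way on the mean; in its class, 50 steps computed alike, the median is 30% and eight of ten lie between 27% and 31%: this step lies at that median. These steps split at their median reaction energy, -28.4 kcal/mol: the more downhill half has its saddle points at a median of 29%, the other half at 31%: in this class the bonds have come less far at the saddle points of the more downhill steps; this step is of the less downhill half. Its class beside two others computed alike, in the order of their median reaction energies; each gives that median and the median of how far the bonds have come at the saddle points: a 1,3-dipolar cycloaddition of a nitrile imine to an alkene, 281 steps: -56.1 kcal/mol, 23%; this step's class, 50 steps: -28.4 kcal/mol, 30%; a [1,7]-sigmatropic hydrogen shift, 344 steps: -0.8 kcal/mol, 50%. In this step's class the bonds have come within 3 points of the class's median in eight of ten or more of the steps: so much to allow for on a next step of the class; less far the more downhill that next step is. On the same geometries the more reliable ωB97M-V/def2-TZVP gives this step a reaction energy of -27.1 kcal/mol. At ωB97M-V/def2-TZVP the median reaction energy for this step's class would be about -38 kcal/mol in place of -28.4 kcal/mol.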